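How high is the barrier to turning the amide at the middle of this molecule, and what does the molecule do on its way over the top? The drawing comes first: `n1cc(N2CCN(C([CH2:5][N:2]([C:6](=[O:4])[c:3]3[cH:1]ccs3)[CH3:7])=O)CC2)c2ccccc2c1`. The moving part is the bond C6-N2, which links the carbonyl carbon C6 to the nitrogen N2. What happens here is a rotation about the bond from carbon to nitrogen in a tertiary amide. On the carbon side, C6 holds the oxygen O4 and, through C3, a thiophene ring whose sulfur is bonded directly to C3. On the nitrogen side, N2 holds a methyl group, C7, and a methylene group, C5. That methylene carbon leads on to a further amide carbonyl, whose nitrogen belongs to a piperazine ring, and the far nitrogen of that ring carries an isoquinoline group. The groups on N2 differ, and the drawing leaves open which of them faces O4. Both geometries and energies were taken from OrbMol v2, a neural network potential. Several questions follow from the drawing. Which group faces O4 at each stage? At the transition state, do the groups on N2 stay in the same plane as that atom, or does it fold? What becomes of the length of the turning bond? Does the thiophene ring stay still while the amide turns? Do the minima on either side of the barrier lie level? C7 and C5 trade places: C7 is on the side of O4 at the start, C5 at the end. Torsions follow the turn from stage to stage. At the transition state the torsion O4-C6-N2-C7 comes to 61°; it is about 10° at the start and about 175° at the end. The torsion angle O4-C6-N2-C5 is about -165° at the start, -63° at the transition state and about -15° at the end. At the saddle point both groups on N2 lean toward O4, one on each face of the carbonyl plane. The sum of the three bond angles at N2 reads about 335° at the transition state, against 360° at the start and 359° at the end. C6-N2 passes from 1.36 Å through 1.44 Å at the saddle to 1.36 Å. C6-O4 moves from 1.22 Å at the start to 1.21 Å at the saddle and to 1.22 Å at the end. C6-C3 turns as well on the way. The tilt about C6-C3, counted from flat, reads about 0° at the saddle point, against about 50° at the start and about 45° at the end. C6-C3 goes from 1.49 Å through 1.46 Å at the saddle to 1.49 Å. OrbMol v2 approximates ωB97M-V in def2-TZVPD. The energies belong to the same path. Barriers start from the starting minimum, as gas-phase electronic energy. The path from the first minimum demands a climb of 13.1 kcal/mol to the saddle point. One starting conformer underlies the barrier. The end lies at 0.2 kcal/mol against the start, which counts as level. Just one of the two paths over the top was computed.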